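`C[C:9]#[N+:4][CH2-:7].CC(C)N(C)[C:3]#[N:6]`

Two bonds have to be made here, C9-C3 and C7-N6, and the drawing marks none as broken outright. Let us put the whole reaction on the board: `C[C:9]#[N+:4][CH2-:7].CC(C)N(C)[C:3]#[N:6]>>CC(C)N(C)[C:3]1=[N:6][CH2:7][N:4]=[C:9]1C`. As drawn, from left to right, this step is a 1,3-dipolar cycloaddition of a nitrile ylide to a nitrile.

We read the left-hand partner atom by atom. C9 carries a methyl group and is joined to N4, which bears the formal positive charge. N4 is joined to C7, a methylene end with the formal negative charge. In the other partner, C3 carries an amino nitrogen with a methyl group and an isopropyl group, and N6 is the terminal atom of the cyano group, with C3-N6 drawn as a triple bond.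

Now we look to the right of the arrow. There C3-N6 is drawn as a double bond, C9-N4 has likewise gone from triple to double, C3 keeps its amino nitrogen and C9 keeps its methyl group. C7 carries two hydrogens on both sides of the arrow, and on the right it stands between N4 and N6. The molecule on the right holds a five-membered ring. Walking round it, we meet C3, N6, C7, N4 and C9, and then C3 again.

Those are the structures, and we need our terms on the board as well. What follows is electronic energy at B3LYP-D3(BJ)/def2-SVP in the gas phase wherever nothing else is named, with each barrier counted from the complex of the two partners. The bond orders are of Wiberg's kind, in the IAO basis.

With that agreed, we walk from the reactant end of the path toward the product end. We put our finger on the two pairs of atoms that have to meet, C9 with C3 and C7 with N6. At 25% of the stretch of the path in which the bonds change the electronic energy at B3LYP-D3(BJ)/def2-SVP in the gas phase is 12.2 kcal/mol above the complex of the two partners, with C9-C3 at 2.51 Å (bond order 0.15), C7-N6 at 2.47 Å (0.12).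

Where does the transition state lie? The transition state lies at 36% of the stretch of the path in which the bonds change.

How high is the climb to it? The computed climb comes out as a 13.2 kcal/mol barrier in electronic energy above the complex of the two partners at B3LYP-D3(BJ)/def2-SVP in the gas phase. Right beside it stands a 13.9 kcal/mol barrier in electronic energy above the complex of the two partners at ωB97M-V/def2-TZVP//B3LYP-D3(BJ)/def2-SVP in the gas phase.

How far have C9-C3 and C7-N6 come at the transition state? The two forming bonds have made 22% of their change in bond order at the transition state, on average: by that measure (under 40% early, over 60% late) it is early; where it lies on the way, in per cent of the stretch, is another measure. Along the path the bonds change in one stage.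

We stay with C9, C3, C7 and N6 as the path goes on. At 99% of the stretch of the path in which the bonds change the electronic energy at B3LYP-D3(BJ)/def2-SVP in the gas phase is 44.9 kcal/mol below the complex of the two partners, with C9-C3 at 1.68 Å (bond order 0.91), C7-N6 at 1.46 Å (1.01). The point at 99% of that stretch is not the path's end: its energy stands 14.4 kcal/mol above the minimum at the product end of the path. The calculation gives a reaction energy in electronic energy between the minima at the two ends of the path at B3LYP-D3(BJ)/def2-SVP in the gas phase that comes to -59.3 kcal/mol.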